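`[BH3-:6][NH3+:7].C[C:9](C)=[N:5]c1c(F)c(F)c(F)c(F)c1F>>[BH2:6][NH2:7].C[CH:9](C)[NH:5]c1c(F)c(F)c(F)c(F)c1F`

`[BH3-:6][NH3+:7].C[C:9](C)=[N:5]c1ccc(C#N)cc1>>[BH2:6][NH2:7].C[CH:9](C)[NH:5]c1ccc(C#N)cc1`

The two reactions shown share their class: either one, taken from left to right as drawn, is a transfer of two hydrogens from an amine borane to an imine.

The pentafluorophenyl member and the 4-cyanophenyl member have the same amine borane on the left-hand side: B6 is bonded to N7, H6 sits on B6 and H7 on N7, with a formal negative charge on B6 and a formal positive charge on N7. Beside it, each member has an imine with two methyl groups on C9 and a double bond between C9 and N5. On the right-hand side of each reaction stand two uncharged molecules: one contains B6 and N7, still bonded to each other and each carrying two hydrogens, and the other is an amine.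

The bond changes are the same in both members. H7-N5 and H6-C9 are the new bonds on the right-hand side. H7-N7 and B6-H6 are gone. C9-N5 drops to a single bond.

The one group that changes is the ring on N5: pentafluorophenyl in the pentafluorophenyl member, 4-cyanophenyl in the 4-cyanophenyl member. On both sides of each reaction, this group sits directly on N5, an atom whose bonds change. In the pentafluorophenyl member, the five ring carbons not bonded to N5 each carry a fluorine: two of these carbons are next to the carbon bonded to N5, and three are further off. In the 4-cyanophenyl member, the cyano group stands further off, on the ring carbon opposite the one bonded to N5.

Which member has the lower, that is the more negative, reaction energy is said only for differences above 1.0 kcal/mol; either member's reaction energy is a difference between the separate, relaxed molecules of the two sides: right-hand side less left-hand side; what is compared throughout is the reaction energy at B3LYP-D3(BJ)/def2-SVP in the gas phase; the same structures, optimised at B3LYP-D3(BJ)/def2-SVP, are used for both kinds of energy, and the harmonic frequencies come from that level; in the free energies the temperature is 298.15 K and each molecule is an ideal gas at 1 atm.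

The pentafluorophenyl member has a reaction energy of -28.9 kcal/mol in electronic energy, the 4-cyanophenyl member one of -30.5 kcal/mol; the two differ by 1.6 kcal/mol, with the 4-cyanophenyl member the lower.

In free energy, -27.2 kcal/mol is computed as the reaction energy of the pentafluorophenyl member, -27.4 kcal/mol as that of the 4-cyanophenyl member: a difference of 0.2 kcal/mol, too close to call.

The 4-cyanophenyl member's reaction energy less the pentafluorophenyl member's equals the energy of an exchange on paper, in which the 4-cyanophenyl member's reaction runs forwards and the pentafluorophenyl member's backwards.

The pentafluorophenyl member's reaction energy shifts by +1.7 kcal/mol between electronic energy and free energy; the 4-cyanophenyl member's shifts by +3.1 kcal/mol; the difference was -1.6 kcal/mol and becomes -0.2 kcal/mol: a change of 1.4 kcal/mol.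

The count for this class covers 152 pairs built from 126 reactions: a reaction energy shifts by 2.0 kcal/mol in the median, a difference by 0.4 kcal/mol (sizes only); eight in ten differences change by 0.8 kcal/mol at most; for the 96 pairs that can be ranked in electronic energy, the ranking in free energy is the same in 84, reversed in none and too close to call in 12; this pair was itself counted for the class.

On a further pair from this class, the difference in electronic energy is kept as the estimate in free energy, with 0.8 kcal/mol either way covering eight cases out of ten; of the 96 ranked pairs the ranking survives in 84; one reaction energy alone shifts by 2.0 kcal/mol in the median, at least double the 0.4 kcal/mol of a difference; agreement between the two settings is counted; the accuracy of the harmonic treatment is a separate matter.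

This pair: a change of 1.4 kcal/mol in the difference, outside the 0.8 kcal/mol that covers eight pairs in ten; in electronic energy the lower reaction energy belongs to the 4-cyanophenyl member; in free energy the call is too close.

How often such an estimate holds was counted on some computed cases of the class; for further cases it may hold less often.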